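`O=[C:4]([CH:2]=[N+:7]=[N-:1])[CH2:8]CC1CCCC1`

The question is how high the barrier of the step below is, and what that number counts from. C2 carries one hydrogen, is bonded to the diazo group through N7 and is joined to the carbonyl carbon C4. The carbonyl carbon C4 also bears C8, a methylene group. The chain behind that group ends in a cyclopentyl ring. The step as drawn is `O=[C:4]([CH:2]=[N+:7]=[N-:1])[CH2:8]CC1CCCC1>>[N:1]#[N:7].O=[C:4]=[CH:2][CH2:8]CC1CCCC1`. As drawn, from left to right, this step is a Wolff rearrangement. Read across the arrow, C8-C2 forms, C8-C4 breaks, C2-N7 breaks and C4-C2 rises to a double bond.

The forecaster reasoned that the primary alkyl group at C8 would migrate well enough. It thought that dinitrogen would be a superb leaving fragment. The forecaster expected a moderated barrier because a concerted path would avoid a free carbene. The forecaster thought that an alkyl shift would need more reorganization than a hydrogen shift. For the overall energy, the forecaster pictured the diazo compound as a high-energy species. It reasoned that the strong triple bond of free dinitrogen would release considerable energy. The forecaster judged that the cumulated ketene would offset part of that gain. The forecaster expected a clearly downhill step overall.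

For what comes next, the level is ωB97M-V/def2-TZVP//B3LYP-D3(BJ)/def2-SVP in the gas phase and the energies are given in electronic energy, unless something else is named; a barrier is counted from the reactant at its lowest located minimum. The calculation gives a barrier in electronic energy above the reactant at its lowest located minimum at ωB97M-V/def2-TZVP//B3LYP-D3(BJ)/def2-SVP in the gas phase that comes to 34.1 kcal/mol. The blind forecast of 29.0 kcal/mol for the barrier in electronic energy above the reactant at its lowest located minimum at ωB97M-V/def2-TZVP//B3LYP-D3(BJ)/def2-SVP in the gas phase was 5.1 kcal/mol too low.

Zero-point energy is the vibrational energy that a molecule keeps even in its lowest state. Counting it leads to a barrier in electronic energy with zero-point energy above the reactant at its lowest located minimum at ωB97M-V/def2-TZVP//B3LYP-D3(BJ)/def2-SVP in the gas phase that comes to 30.8 kcal/mol. Enthalpy is next, with a barrier in enthalpy above the reactant at its lowest located minimum at ωB97M-V/def2-TZVP//B3LYP-D3(BJ)/def2-SVP in the gas phase that comes to 31.3 kcal/mol. Free energy then comes in as a barrier in free energy (harmonic, 1 atm) above the reactant at its lowest located minimum at ωB97M-V/def2-TZVP//B3LYP-D3(BJ)/def2-SVP in the gas phase that comes to 30.5 kcal/mol. The treatment of the low modes brings a barrier in free energy (low modes after Grimme, 1 atm) above the reactant at its lowest located minimum at ωB97M-V/def2-TZVP//B3LYP-D3(BJ)/def2-SVP in the gas phase that comes to 30.5 kcal/mol. The standard state closes the list with a barrier in free energy (harmonic, 1 M) above the reactant at its lowest located minimum at ωB97M-V/def2-TZVP//B3LYP-D3(BJ)/def2-SVP in the gas phase that comes to 30.5 kcal/mol and a barrier in free energy (low modes after Grimme, 1 M) above the reactant at its lowest located minimum at ωB97M-V/def2-TZVP//B3LYP-D3(BJ)/def2-SVP in the gas phase that comes to 30.5 kcal/mol.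

Another starting point remains, and from it the path shows a barrier in electronic energy above the minimum at the reactant end of the path at ωB97M-V/def2-TZVP//B3LYP-D3(BJ)/def2-SVP in the gas phase that comes to 34.1 kcal/mol.

The last question is where the step leads. The path ends with a -33.8 kcal/mol reaction energy in electronic energy between the minima at the two ends of the path at ωB97M-V/def2-TZVP//B3LYP-D3(BJ)/def2-SVP in the gas phase. The calculation also has a -23.8 kcal/mol reaction energy in electronic energy between the minima at the two ends of the path at B3LYP-D3(BJ)/def2-SVP in the gas phase. The step shows a -32.4 kcal/mol reaction energy in electronic energy between the separate, relaxed molecules of the two sides at ωB97M-V/def2-TZVP//B3LYP-D3(BJ)/def2-SVP in the gas phase. The blind forecast of -21.0 kcal/mol for the reaction energy in electronic energy between the separate, relaxed molecules of the two sides at ωB97M-V/def2-TZVP//B3LYP-D3(BJ)/def2-SVP in the gas phase was 11.4 kcal/mol too high.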